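The frontier orbital energies of the two partners are the place to open this case, which is drawn as `CC(C)/[CH:8]=[S+:5]/[O-:1].CC(=O)[C:6](C)=[CH2:4]>>CC(=O)[C@:6]1(C)[C@@H:8](C(C)C)[S:5][O:1][CH2:4]1`. Partner A is `CC(C)/[CH:8]=[S+:5]/[O-:1]`, which bears O1, S5 and C8, and partner B is `[CH2:4]=[C:6](C)C(C)=O`, which bears C4 and C6. The step drawn here, read from left to right, is a 1,3-dipolar cycloaddition of a sulfine (a thiocarbonyl oxide) to an alkene. Partner A has the HOMO of partner A at -6.7 eV at B3LYP-D3(BJ)/def2-SVP and the LUMO of partner A at -1.9 eV at B3LYP-D3(BJ)/def2-SVP. Partner B has the HOMO of partner B at -6.9 eV at B3LYP-D3(BJ)/def2-SVP and the LUMO of partner B at -1.6 eV at B3LYP-D3(BJ)/def2-SVP. Which pairing of occupied and empty orbital do these levels single out? The gap from the HOMO of partner A to the LUMO of partner B at B3LYP-D3(BJ)/def2-SVP, 5.0 eV, and the gap from the HOMO of partner B to the LUMO of partner A at B3LYP-D3(BJ)/def2-SVP, 5.0 eV, are about the same.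

Now the structures. C8 carries a hydrogen and an isopropyl group and is double-bonded to S5, which also holds O1. C6 carries a methyl group and an acetyl group and is double-bonded to the methylene end C4. Two bonds form, C8-C6 and O1-C4, and they close a five-membered ring of O1, S5, C8, C6 and C4. C8-S5 drops to a single bond, and C6-C4 drops to a single bond. Does all this happen in one stage along the path or in several? How long are the new bonds at the saddle point, and how far has each come?

Along the path the bonds change in one stage. The saddle point has lengths of 2.39 Å for C8-C6 and 1.93 Å for O1-C4 at the transition state. The product end of the path has a C8-C6 distance of 1.58 Å at the product end of the path and an O1-C4 distance of 1.42 Å. By bond order is meant the Wiberg bond order in the IAO basis, by charge the IAO charge, at B3LYP-D3(BJ)/def2-SVP. For the two new bonds, C8-C6 has made 31% of its change in bond order at the transition state, and O1-C4 has made 48% of its change in bond order. The two forming bonds have made 39% of their change in bond order on average, and the saddle point is early. The three remaining ring bonds show a bond order of 1.34 for C8-S5 at the transition state, a bond order of 1.38 for C6-C4 and a bond order of 1.08 for S5-O1.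

Which partner gives electrons to the other? Across the two molecules the calculation finds a net charge of 0.01 e on partner A at the transition state and a net charge of -0.01 e on partner B at the transition state.

What does it cost to bend each partner into shape, and how high is the climb? What follows is electronic energy with zero-point energy at ωB97X-D/def2-SVP on geometries from B3LYP-D3(BJ)/def2-SVP in the gas phase wherever nothing else is named, with each barrier counted from the separated molecules. The calculation finds that the electronic distortion energy of partner A at B3LYP-D3(BJ)/def2-SVP in the gas phase, 13.9 kcal/mol, is larger than that of partner B, 10.3 kcal/mol. Here the 13.9 kcal/mol of electronic energy to distort partner A, the 10.3 kcal/mol of electronic energy to distort partner B and the electronic interaction energy of -19.4 kcal/mol between them add up to the barrier of 4.8 kcal/mol in electronic energy above the separated molecules at B3LYP-D3(BJ)/def2-SVP in the gas phase. In the calculation, on the geometries optimised at B3LYP-D3(BJ)/def2-SVP, the saddle point's and those of the minima on both sides, the barrier in electronic energy with zero-point energy above the separated molecules in the gas phase comes to 6.3 kcal/mol at B3LYP-D3(BJ)/def2-SVP, 18.3 kcal/mol at M06-2X/def2-TZVP, 15.0 kcal/mol at ωB97X-D/6-311+G(d,p), 21.6 kcal/mol at ωB97X-D/def2-TZVP and 11.7 kcal/mol at ωB97X-D/def2-SVP. The computed step ends with a -40.4 kcal/mol reaction energy in electronic energy with zero-point energy between the separate, relaxed molecules of the two sides at ωB97X-D/def2-SVP//B3LYP-D3(BJ)/def2-SVP in the gas phase. A basis as small as def2-SVP describes oxidised sulfur poorly. For steps of this kind the more reliable ωB97M-V/def2-TZVP puts the reaction energy about 14 kcal/mol higher than ωB97X-D/def2-SVP does, which would make it about -26 kcal/mol with zero-point energy for this step.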